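`c1(-c2nnc(nc2-c2ccccc2)Cc2c3ccccc3[nH]c2)cc[c:5](cc1)[C:1](=[O:6])[N:4]1[CH2:2]C(N(C)C[CH2:3]1)=O`

The part that moves is C1-N4, the bond from the carbonyl carbon C1 to the ring nitrogen N4 of a piperazinone. C1 also carries O6 and, through C5, a benzene ring.

`c1(-c2nnc(nc2-c2ccccc2)Cc2c3ccccc3[nH]c2)cc[c:5](cc1)[C:1](=[O:6])[N:4]1[CH2:2]C(N(C)C[CH2:3]1)=O`

The step is a rotation about the carbon-nitrogen bond in a tertiary amide. N4 carries the ring methylenes C2 and C3, and C2 stands beside the lactam carbonyl. The origin of both energies and geometries is OrbMol v2, which is a neural network potential.

The forecast came first; it saw the drawing, the kind of step and a note on the starting form, and no number. The forecaster reasoned that the barrier came from losing the donation of the nitrogen lone pair into the carbonyl, with that lone pair lying roughly in the carbonyl plane at the transition state, N4 pyramidalising and the axis stretching towards a plain single bond. The forecaster judged that the aryl group on C1 lowered the barrier relative to a simple dialkyl acetamide, competing with the nitrogen for the carbonyl and gaining conjugation once the amide resonance was lost, and that crowding in the ground state took off a little more. The forecaster also reckoned that the lactam carbonyl beside C2 made N4 a slightly poorer donor, and that the para heteroaryl acceptor offset part of that effect. With nothing around the molecule in the gas phase to stabilise the polar ground state, the forecaster settled on a moderate barrier and took the two rotamers to be nearly equal in energy.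

Now the results. The zero is the starting minimum, with gas-phase electronic energy, except where stated. The computation finds a climb of 10.9 kcal/mol in electronic energy to the saddle point, alongside a free energy barrier of 11.0 kcal/mol at 298 K and one atmosphere (low modes after Grimme). The path was followed from a single initial conformer. For the barrier in electronic energy the guess was 13.0 kcal/mol, 2.1 kcal/mol too high.

Next, the two ends. The end minus the start comes to -0.3 kcal/mol in electronic energy, and the two count as level. In free energy at 298 K the end lies at -0.4 kcal/mol against the start.

How far does the axis stretch? In the first minimum C1-N4 is 1.37 Å, at the saddle point 1.44 Å, in the second minimum 1.37 Å. The guess of 1.44 Å for the axis at the transition state met the computed value.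

What does N4 do on the way up? The total of the bond angles around N4 is 355° in the first minimum, about 330° in the transition structure and 356° in the second minimum. Just one of the two ways over the top was computed.

Which side of O6 do the ring methylenes end up on? C2 and C3 trade places: C2 is on the side of O6 in the first minimum, C3 in the second minimum. The torsion O6-C1-N4-C3 passes from about 150° in the first minimum to 60° at the transition state and to about 0° in the second minimum. At the saddle point the torsion O6-C1-N4-C2 comes to -60°; it is about 0° in the first minimum and about -155° in the second minimum. At the saddle point both groups on N4 lean toward O6, one on each face of the carbonyl plane.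

And the aryl ring on C1? The group joined through C1-C5 turns as well. C1-C5 is 1.50 Å in the first minimum, 1.49 Å at the saddle and 1.50 Å in the second minimum.

Does the carbonyl itself respond? C1-O6 passes from 1.22 Å in the first minimum to 1.21 Å in the transition state and to 1.22 Å in the second minimum.

A last note for these study pages, on where the numbers come from. OrbMol v2 approximates ωB97M-V/def2-TZVPD.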